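`C[C:6]1(C)[CH:2]=[CH:4][C:3](CC#N)=[CH:7][S:8]1`

We begin at the board with what is drawn. The reactant is a six-membered ring that holds one sulfur atom. C6 carries two methyl groups and is bonded to S8. C7 stands next to S8 and is double bonded to C3, and C3 bears the cyanomethyl group. C2 and C4 share the other ring double bond. Let us write the whole step down: `C[C:6]1(C)[CH:2]=[CH:4][C:3](CC#N)=[CH:7][S:8]1>>C[C:6](C)=[CH:2]/[CH:4]=[C:3](/CC#N)[CH:7]=[S:8]`.

As drawn, from left to right, this step is a six-electron ring opening of a 2H-thiopyran, in which the bond from sulfur to the saturated ring carbon breaks, to an open-chain thiocarbonyl compound with a cis middle double bond.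

Reading across the drawing, S8-C6 breaks. S8-C7, C6-C2 and C4-C3 each rise to a double bond, while C2-C4 and C3-C7 each drop to a single bond.

What should we look for before any energy goes on the board? The forecaster reasoned that the two methyl groups on C6 should help the bond to S8 break. It reasoned that the new double bond at C6 would gain from its alkyl groups, and that this should ease both the barrier and the uphill energy. The forecaster thought the cyanomethyl group on C3 would play a weak part. The forecaster judged a carbon-sulfur double bond to be weak, and it expected the opening to be uphill for that reason. It reasoned that the long, polarizable carbon-sulfur bond would ease the barrier as well.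

Now we need a convention for our energies: unless something else is named, an energy here is an electronic energy at ωB97M-V/def2-TZVP on geometries from B3LYP-D3(BJ)/def2-SVP in the gas phase and a barrier is counted from the reactant at its lowest located minimum. We start the column with a 32.2 kcal/mol barrier in electronic energy above the reactant at its lowest located minimum at ωB97M-V/def2-TZVP//B3LYP-D3(BJ)/def2-SVP in the gas phase. The blind forecast of 27.0 kcal/mol for the barrier in electronic energy above the reactant at its lowest located minimum at ωB97M-V/def2-TZVP//B3LYP-D3(BJ)/def2-SVP in the gas phase was 5.2 kcal/mol too low.

Let us walk down the kinds of energy. Next comes a 30.6 kcal/mol barrier in electronic energy with zero-point energy above the reactant at its lowest located minimum at ωB97M-V/def2-TZVP//B3LYP-D3(BJ)/def2-SVP in the gas phase. For enthalpy we write a 30.7 kcal/mol barrier in enthalpy above the reactant at its lowest located minimum at ωB97M-V/def2-TZVP//B3LYP-D3(BJ)/def2-SVP in the gas phase. For free energy the calculation has a 30.3 kcal/mol barrier in free energy (harmonic, 1 atm) above the reactant at its lowest located minimum at ωB97M-V/def2-TZVP//B3LYP-D3(BJ)/def2-SVP in the gas phase. With the low modes after Grimme we write a 30.2 kcal/mol barrier in free energy (low modes after Grimme, 1 atm) above the reactant at its lowest located minimum at ωB97M-V/def2-TZVP//B3LYP-D3(BJ)/def2-SVP in the gas phase.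

The standard state of a free energy for a dissolved species is the reference concentration at which that species is counted. On that footing the harmonic treatment gives a 30.3 kcal/mol barrier in free energy (harmonic, 1 M) above the reactant at its lowest located minimum at ωB97M-V/def2-TZVP//B3LYP-D3(BJ)/def2-SVP in the gas phase. The Grimme treatment gives a 30.2 kcal/mol barrier in free energy (low modes after Grimme, 1 M) above the reactant at its lowest located minimum at ωB97M-V/def2-TZVP//B3LYP-D3(BJ)/def2-SVP in the gas phase.

Where does our count begin? The path has a minimum of its own at the reactant end, and that is a starting point too. From that end we have a 32.0 kcal/mol barrier in electronic energy above the minimum at the reactant end of the path at ωB97M-V/def2-TZVP//B3LYP-D3(BJ)/def2-SVP in the gas phase.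

Now we turn to where the step leads. The open chain carries a 15.1 kcal/mol reaction energy in electronic energy between the reactant and the product, each at its lowest located minimum at ωB97M-V/def2-TZVP//B3LYP-D3(BJ)/def2-SVP in the gas phase. As for the energy of the open chain, the blind forecast of 9.0 kcal/mol for the reaction energy in electronic energy between the reactant and the product, each at its lowest located minimum at ωB97M-V/def2-TZVP//B3LYP-D3(BJ)/def2-SVP in the gas phase was 6.1 kcal/mol too low. The path shows a 25.4 kcal/mol reaction energy in electronic energy between the minima at the two ends of the path at ωB97M-V/def2-TZVP//B3LYP-D3(BJ)/def2-SVP in the gas phase. Our last entry is a 19.3 kcal/mol reaction energy in electronic energy between the minima at the two ends of the path at B3LYP-D3(BJ)/def2-SVP in the gas phase.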